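`[CH3:4][OH:5].COC(=O)C[N:7]=[C:8](C)C`

The bonds to be made are H4-C8 and H5-N7, and the bonds to be broken are H4-C4 and O5-H5, in the reaction as drawn: `[CH3:4][OH:5].COC(=O)C[N:7]=[C:8](C)C>>[CH2:4]=[O:5].COC(=O)C[NH:7][CH:8](C)C`. As drawn, from left to right, this step is an uncatalysed transfer of two hydrogens from an alcohol to an imine.

On the left stands methanol, `[CH3:4][OH:5]`, in which C4 carries three hydrogens, H4 among them, and O5 carries H5. Its partner is the imine `COC(=O)C[N:7]=[C:8](C)C`. There, N7 is double-bonded to C8, C8 bears two methyl groups, and N7 bears a methylene group attached to the carbonyl carbon of a methyl ester. On the right stand formaldehyde, `[CH2:4]=[O:5]`, and the amine `COC(=O)C[NH:7][CH:8](C)C`. H4 passes from C4 to C8, and H5 passes from O5 to N7. C4-O5 rises to a double bond, with two hydrogens on C4 and none on O5. C8-N7 drops to a single bond. In the amine, C8 carries the former H4, the two methyl groups and N7, which makes it the central carbon of an isopropyl group. N7 carries the former H5, C8 and the methylene group. No formal charge is drawn on any of the four molecules.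

The geometries come from B3LYP-D3(BJ)/def2-SVP and stay the same at both levels; the energies are electronic, in the gas phase; by reaction energy is meant the difference between the separate, relaxed molecules of the two sides. The reaction energy of this step is -1.3 kcal/mol at B3LYP-D3(BJ)/def2-SVP, 1.1 kcal/mol at B3LYP-D3(BJ)/def2-TZVP; the shift is +2.4 kcal/mol; the reaction energy's sign turns between the two levels. For this class (168 counted steps), the shift has its median at +2.1 kcal/mol; +1.2 kcal/mol to +3.2 kcal/mol holds eight of ten; this step, one of those counted, lies inside that span. Given a further step of the class, the class's rule gives its reaction energy at B3LYP-D3(BJ)/def2-TZVP as the one at B3LYP-D3(BJ)/def2-SVP plus 2.1 kcal/mol, allowing 1.1 kcal/mol, that span's farthest reach from its median; that margin is on the change of level alone. This step by the rule: -1.3 kcal/mol plus 2.1 kcal/mol comes to 0.8 kcal/mol; the calculation at B3LYP-D3(BJ)/def2-TZVP has 1.1 kcal/mol, 0.3 kcal/mol away, inside the margin.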